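Bonds to make and break in `CC[C:7](=O)[CH2:3][CH2:8]C>>C[CH:8]=[CH2:3].CC[CH:7]=O`: C7-H8 forms, C8-H8 breaks, C3-C7 breaks, and C3-C8 rises to a double bond. The steps of one class all share one pattern of changing bonds between the same elements; in this step a carbon-hydrogen bond forms, a carbon-carbon bond breaks, a carbon-hydrogen bond breaks and a carbon-carbon single bond becomes a double bond; the members are steps that start from one molecule, taken from two public data sets and computed anew. In the steps of one class the same bonds change and the same ones share an atom; the members have at most 10 non-hydrogen atoms.

The reactant, `CC[C:7](=O)[CH2:3][CH2:8]C`, is an open-chain ketone with six carbons and one oxygen. C7 is the carbonyl carbon: it carries the oxygen by a double bond, an ethyl group, and C3. C3 is a methylene carbon standing between C7 and C8, with two hydrogens of its own. C8 is a methylene carbon too; it bears a methyl group, C3, a further hydrogen, and H8, the one hydrogen in the molecule that changes partner. C7 and C8 are both bonded to C3 and have no bond to each other in the reactant. At the saddle point the reacting atoms C3, C7, C8 and H8 form a ring of four atoms. One molecule splits into two as drawn. The fragment holding C3 and C8 is `[CH2:3]=[CH:8]C`, propene, with C3 as a terminal methylene end and C8 bearing the methyl group and one hydrogen. The other fragment is `CC[CH:7]=O`, propanal, an aldehyde whose C7 now bears the former H8 where C3 stood.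

Both barriers are electronic energies in the gas phase, counted from the minimum at the reactant end of the path, on geometries from B3LYP-D3(BJ)/def2-SVP. From M06-2X/def2-TZVP to ωB97M-V/def2-TZVP this step's barrier goes from 76.7 kcal/mol to 77.3 kcal/mol: by +0.6 kcal/mol. That move has a median of +0.2 kcal/mol in its class (309 steps computed alike) and runs from -1.6 kcal/mol to +1.3 kcal/mol in eight of ten: this step lies inside that span. In the median the class hardly moves, by +0.2 kcal/mol: what matters is the allowance; for a next step of this class computed alike, add the class's median to its barrier at M06-2X/def2-TZVP and allow 1.8 kcal/mol either way for the barrier at ωB97M-V/def2-TZVP: of the steps counted, eight of ten or more bear that out. Left as it stands, this step's 76.7 kcal/mol at M06-2X/def2-TZVP lies 0.6 kcal/mol from its barrier at ωB97M-V/def2-TZVP; with the median added the sum reads 76.9 kcal/mol and misses by 0.4 kcal/mol: within the allowance. The 309 steps counted include this step.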